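`CC(C)(C)[C:8](/[CH:4]=[CH:7]\[CH:9]=[CH2:3])=[O:1]`

How far along its path does the saddle point of this step lie, and does the step go with the others of its class?

The bonds that have to be made and broken all lie on one chain of six atoms, running O1, C8, C4, C7, C9, C3, as the labels on this reaction show: `CC(C)(C)[C:8](/[CH:4]=[CH:7]\[CH:9]=[CH2:3])=[O:1]>>CC(C)(C)[C:8]1=[CH:4][CH:7]=[CH:9][CH2:3][O:1]1`. The step drawn here, read from left to right, is a 6 pi electrocyclic ring closure.

Start with the reactant, `[CH2:3]=[CH:9]/[CH:7]=[CH:4]\[C:8](=[O:1])C(C)(C)C`. It is an open-chain ketone. O1 is the carbonyl oxygen, joined to C8 by a double bond. C8 is bonded to C4, and C4 carries a double bond to C7. C7 is bonded to C9, and C9 carries a double bond to C3, the methylene end of the chain. The C4-C7 double bond is drawn with C8 and C9 on the same side.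

Now look at the product, `CC(C)(C)[C:8]1=[CH:4][CH:7]=[CH:9][CH2:3][O:1]1`. It is a six-membered ring of one oxygen and five carbons. O1 has two single bonds there, one to C8 and one to C3.

Walk along the chain to see what changes. C3-O1 forms, and this new bond closes the ring. C8-O1 drops to a single bond. C4-C8 rises to a double bond. C4-C7 drops to a single bond. C7-C9 rises to a double bond. C3-C9 drops to a single bond. So one bond is new, five bonds change their order, and no bond between these atoms is lost outright. The reactant has three double bonds along the chain, and the product has two in the ring. The ring holds all six labelled atoms, with C3 as its one methylene carbon and O1 as its one oxygen.

What do these atoms bear? C8 bears the tert-butyl group, a quaternary carbon with three methyl groups, in both structures. In the product, C8 is the ring carbon bonded to O1 and joined to C4 by a double bond, and the tert-butyl group stays on it. C4, C7 and C9 each bear one hydrogen on both sides of the reaction, and C3 bears two. O1 bears no group at all. The tert-butyl group is the one substituent on the chain, and no hydrogen moves in this step.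

Counted from the minimum at the reactant end of the path, the energies are electronic, at B3LYP-D3(BJ)/def2-SVP in the gas phase; how far a bond has come is measured by the share made of its change in Wiberg bond order from end to end of the path. This step's barrier is 17.2 kcal/mol and its reaction energy -5.0 kcal/mol. At the saddle point C3-O1 measures 1.95 Å (bond order 0.39). At the saddle point the forming bond has come 39% of its way; its class, 174 steps computed alike, has a median of 40%, with eight of ten from 37% to 41%: this step lies inside that span. Halved at the median of their reaction energies, -22.7 kcal/mol, these steps show a median of 41% at the saddle points of the more downhill half and of 39% in the other half: 2 points apart, the more downhill half the further along, but step by step the tie is weak (a correlation of -0.45 between reaction energy and progress; short of -0.50): in this class the two halves do not part clearly; this step is of the less downhill half. Three classes computed alike, in the order of their median reaction energies, each with that median and with the median of how far the bonds have come at its saddle points: an epoxidation of an alkene by a peracid (the Prilezhaev reaction), 120 steps: -52.6 kcal/mol, 28%; this step's class, 174 steps: -22.7 kcal/mol, 40%; a 1,3-dipolar cycloaddition of nitrous oxide to an alkene, 71 steps: +0.9 kcal/mol, 42%. Within 3 points of the median of this step's class: there lie eight of ten or more of its steps, and so much a next step of the class has to allow for. At the more reliable ωB97M-V/def2-TZVP the median reaction energy for the 1,3-dipolar cycloaddition of nitrous oxide to an alkene would be about -5 kcal/mol in place of +0.9 kcal/mol, so over half of the steps counted for it are downhill, not uphill.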